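`C[C:8]#[N+:3][CH2-:6].COC(=O)[C:4]#[N:2]`

Look at the reacting atoms and what you find on them: C4 carries an ester group, C8 carries a methyl group, and C6 carries two hydrogens, in `C[C:8]#[N+:3][CH2-:6].COC(=O)[C:4]#[N:2]>>COC(=O)[C:4]1=[N:2][CH2:6][N:3]=[C:8]1C`. As drawn, from left to right, this step is a 1,3-dipolar cycloaddition of a nitrile ylide to a cyano group. What do you have on the left? Two molecules. One of them, `[CH2-:6][N+:3]#[C:8]C`, is the nitrile ylide, with C8 drawn triple-bonded to N3. Where are its formal charges? The positive charge stands on N3 and the negative charge on C6, the methylene end, while the molecule as a whole is neutral. The other, `COC(=O)[C:4]#[N:2]`, has its triple bond in the cyano group, C4-N2, and carries no formal charge. What do you have on the right? One molecule, `COC(=O)[C:4]1=[N:2][CH2:6][N:3]=[C:8]1C`, with a five-membered ring and no formal charge anywhere. The ylide gives three ring atoms and the cyano group gives two. Which bonds are new? Two bonds form: C8-C4 joins the carbon with the methyl group to the carbon with the ester group, and C6-N2 joins the methylene end to the cyano nitrogen. N3 stands between the two ends of the ylide and takes on no new bond. And which bonds are gone? No bond breaks outright. C4-N2 is drawn double on the right, and the triple bond at C8 has become a double bond to N3.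
Each reaction energy is the difference between the separate, relaxed molecules of the two sides: what the product side has, less what the reactant side has; the class is one in which two molecules become one; the level is B3LYP-D3(BJ)/def2-SVP in the gas phase, for geometries and harmonic frequencies too. This step has an electronic reaction energy of -69.3 kcal/mol; with zero-point energy it stands at -63.9 kcal/mol: a correction of +5.4 kcal/mol. Every vibration keeps some energy even at absolute zero, its zero-point energy, and the correction is the change of that energy; where two molecules join, part of their translation and rotation turns into new vibrations, which add to the product side's zero-point energy. Taking every class together, over 30,156 computed steps in which two molecules become one, none larger than 28 non-hydrogen atoms, the correction has a median of +4.5 kcal/mol, and four in five lie between +3.4 kcal/mol and +5.6 kcal/mol; where no class is known, the rule by the count of molecules serves: add 4.5 kcal/mol to the electronic reaction energy and keep a margin of 1.1 kcal/mol. That count is mostly of cycloadditions, though, and a whole class of any kind can lie outside its margin. Counting this class alone, 54 steps give a median correction of +5.3 kcal/mol, four in five between +5.0 kcal/mol and +5.9 kcal/mol; this step lies inside that range. With the class known, add 5.3 kcal/mol to a further step's electronic reaction energy to get the one with zero-point energy, with a margin of 0.6 kcal/mol, and at least four in five of the counted corrections lie that near the median; what the margin covers is the correction's spread, not the error of a reaction energy. Here the rule by the count of molecules yields -64.8 kcal/mol and the calculation -63.9 kcal/mol: a gap of 0.9 kcal/mol, inside that rule's margin of 1.1 kcal/mol. The class's rule yields -69.3 kcal/mol plus 5.3 kcal/mol, that is -64.0 kcal/mol, and leaves 0.1 kcal/mol to the computed -63.9 kcal/mol: inside the class's margin of 0.6 kcal/mol; the nearer estimate is the class's.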